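The groups on the reacting atoms can be read straight off the drawing, `C/[N:6]=[N+:7](\C)[N-:9]C(=O)C(F)F.Cl[C:8]#[CH:2]>>C[N:6]1[N:7](C)[N:9](C(=O)C(F)F)[CH:2]=[C:8]1Cl`. Partner A is `C/[N:6]=[N+:7](\C)[N-:9]C(=O)C(F)F`, which bears N6, N7 and N9, and partner B is `[CH:2]#[C:8]Cl`, which bears C2 and C8. N6 and N7 each carry a methyl group, and N9 carries the difluoroacetyl group. N7 is drawn with a plus sign and N9 with a minus sign. In partner B, chlorine sits on C8 and hydrogen on C2.

As drawn, from left to right, this step is a 1,3-dipolar cycloaddition of an azimine to an alkyne.

Which bonds have to change? Two new bonds form, N6-C8 and N9-C2. N6-N7 is drawn double on the left and single on the right, and C8-C2 goes from triple to double. The product as drawn holds a ring of five atoms.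

Will both ends of partner A engage alike? The forecaster reasoned that the acyl group on N9 would draw that atom's lone pair into the carbonyl. N9 would then be the weaker nucleophilic end and should engage C2 late. N6 should be the end that leads, with only a methyl group on it. The chlorine on C8 should make that carbon the more electrophilic one and should favour negative character at C2. So N6-C8 should be the more advanced bond at the transition state, with N9-C2 trailing. N6-C8 should also be clearly shorter than N9-C2 there. The forecaster judged partner A moderately stabilized by its acyl conjugation and partner B only a modest reactant. The forecaster reasoned from these two judgments to a figure for the barrier.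

What does the transition state look like? The reacting atoms form a ring of five atoms there, and the optimised structure has N6-C8 at 2.17 Å and N9-C2 at 2.18 Å at the transition state. Now N6-C8. The forecast of 2.08 Å for N6-C8 was 0.09 Å too short, which counts as a hit. The other new bond comes next. The forecast of 2.40 Å for N9-C2 was 0.22 Å too long.

How far has each bond come? Here a measure is needed: the charges are IAO charges and the bond orders are of Wiberg's kind, in the IAO basis, at B3LYP-D3(BJ)/def2-SVP. The structure carries N6-C8 with a bond order of 0.32 at the transition state and N9-C2 with a bond order of 0.29. N6-C8 has covered 29% of the way to its product bond order, and N9-C2 has covered 29% of the way to its product bond order. The blind forecast that N6-C8 would be further along than N9-C2 at the transition state does not hold: N9-C2 and N6-C8 are about equally far along at the transition state.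

What happens along the whole path? Along the path N9-C2 and N6-C8 change together, and the path runs in one stage. Where does this point lie between reactant and product? The transition state is early.

Which partner gives electrons? Partner A has given up 0.03 e of charge at the transition state, and partner B has taken up 0.03 e of charge at the transition state.

Now the energies. Unless something else is named, an energy here is an electronic energy at ωB97M-V/def2-TZVP on geometries from B3LYP-D3(BJ)/def2-SVP in the gas phase, and a barrier is counted from the separated molecules. What does it cost to bend each partner into shape? The electronic distortion energy of partner A at B3LYP-D3(BJ)/def2-SVP in the gas phase, 9.1 kcal/mol, is smaller than that of partner B, 11.4 kcal/mol. Against that stands an electronic interaction energy of -14.8 kcal/mol between the two distorted partners at the transition state at B3LYP-D3(BJ)/def2-SVP in the gas phase.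

How high is the barrier? Keeping the structures of the saddle point and of the minima on both sides as B3LYP-D3(BJ)/def2-SVP gave them, the barrier in electronic energy above the separated molecules in the gas phase is 5.6 kcal/mol at B3LYP-D3(BJ)/def2-SVP, 4.9 kcal/mol at B3LYP-D3(BJ)/6-31G(d), 4.9 kcal/mol at PBE0-D3(BJ)/def2-SVP, 12.5 kcal/mol at ωB97X-D/6-311+G(d,p) and 12.1 kcal/mol at ωB97M-V/def2-TZVP. The blind forecast of 16.0 kcal/mol for the barrier in electronic energy above the separated molecules at ωB97M-V/def2-TZVP//B3LYP-D3(BJ)/def2-SVP in the gas phase was 3.9 kcal/mol too high.

Where does the step end? The finished ring has an N6-C8 distance of 1.40 Å at the product end of the path and an N9-C2 distance of 1.43 Å. The step closes with a reaction energy of -66.4 kcal/mol in electronic energy between the separate, relaxed molecules of the two sides at ωB97M-V/def2-TZVP//B3LYP-D3(BJ)/def2-SVP in the gas phase.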